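Take the drawing first, and read the groups off it before anything else. Here is the reaction as drawn: `O=[C:1]1[CH:5]=[CH:4][C@@H:9]1F>>O=[C:1]=[CH:5]/[CH:4]=[CH:9]/F`. C1 carries the oxygen of the carbonyl group. C9, its neighbour in the ring, carries the fluorine and one hydrogen. C5 and C4 carry one hydrogen each and share the carbon-carbon double bond; C5 stands next to C1, and C4 next to C9. The fluorine and the carbonyl group thus sit on neighbouring carbons. The ring of the reactant holds four carbon atoms.

On the right of the arrow that ring is gone: you see an open chain of four carbons, with the oxygen still on C1 and the fluorine still on C9. The hydrogen on C9 stays there too, and C5 and C4 keep theirs. The carbon-oxygen bond at C1 is drawn double on both sides, and the carbon-fluorine bond single on both sides. Reading across the arrow, C1-C9 breaks. C1-C5 rises to a double bond, C4-C9 rises to a double bond, and C5-C4 drops to a single bond. The step drawn here, read from left to right, is an electrocyclic ring opening of a cyclobutenone to a vinylketene.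

So much the drawing tells you. How high the climb is, and where along the way its top stands, it leaves open, and for that you need the calculation. First the terms. What follows is electronic energy at B3LYP-D3(BJ)/def2-SVP in the gas phase, with each barrier counted from the minimum at the reactant end of the path, wherever nothing else is named. Charges are IAO charges and bond orders are Wiberg bond orders in the IAO basis.

Now walk along the path, and keep your eye on C1-C9. At 2% of the stretch of the path in which the bonds change, the electronic energy at B3LYP-D3(BJ)/def2-SVP in the gas phase is 4.4 kcal/mol above the minimum at the reactant end of the path, with C1-C9 at 1.65 Å (bond order 0.84). How high is the top? The calculation gives a 21.7 kcal/mol barrier above the minimum at the reactant end of the path, in electronic energy at B3LYP-D3(BJ)/def2-SVP in the gas phase, and beside it stands a 25.5 kcal/mol barrier above the minimum at the reactant end of the path, in electronic energy at ωB97M-V/def2-TZVP//B3LYP-D3(BJ)/def2-SVP in the gas phase. Where does the transition state lie? The transition state lies at 62% of the stretch of the path in which the bonds change. And how far has C1-C9 come there? At the transition state the breaking bond stands at 57% of its change in bond order; under 40% counts as early and over 60% as late, so it is central; the per cent of the stretch measures something else, the place on the way. At what place on the path does C1-C9 stand midway in its change? C1-C9 reaches half of its change at 58% of the stretch of the path in which the bonds change. Seen whole, along the path the bonds change in one stage.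

Cross the transition state. The bond to watch is still C1-C9. At 95% of the stretch of the path in which the bonds change, the electronic energy at B3LYP-D3(BJ)/def2-SVP in the gas phase is 10.0 kcal/mol above the minimum at the reactant end of the path, with C1-C9 at 2.40 Å (bond order 0.11). The path goes on beyond the point at 95% of that stretch: the energy there is still 15.7 kcal/mol above the minimum at the product end of the path. The step as a whole carries a reaction energy that comes to -5.7 kcal/mol between the minima at the two ends of the path, in electronic energy at B3LYP-D3(BJ)/def2-SVP in the gas phase.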